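The alkene `COC[C:1]1=[CH:3]CCC1` is a cyclopentene whose double bond joins C1 and C3. C1 carries the methoxymethyl group, a methylene carbon linked through an ether oxygen to a methyl group, and it is also bonded to a ring methylene carbon, so it holds no hydrogen. C3 carries one hydrogen and is bonded to the other ring methylene neighbour of the double bond. The partner `[N-:6]=[N+:2]=[O:5]` is a chain of three atoms, N6, N2 and O5, with N2 in the middle and double bonds on both sides. As drawn, N2 bears a positive formal charge, N6 a negative one, and O5 none. The full reaction as drawn is `[N-:6]=[N+:2]=[O:5].COC[C:1]1=[CH:3]CCC1>>COC[C@:1]12CCC[C@H:3]1[O:5][N:2]=[N:6]2`.

As drawn, from left to right, this step is a 1,3-dipolar cycloaddition of nitrous oxide to an alkene.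

Comparing the two sides, two bonds form, O5-C3 and N6-C1. The oxygen end of the chain, O5, goes to C3, the carbon with the hydrogen, and the nitrogen end, N6, goes to C1, the carbon with the methoxymethyl group. C3-C1 drops to a single bond, and O5-N2 drops to a single bond. In the drawn product both formal charges are gone. C1 now has four neighbours: N6, C3, the ring methylene carbon and the methylene carbon of the methoxymethyl group. C3 has O5, C1, a ring methylene carbon and its hydrogen. The product is bicyclic: a five-membered ring of one oxygen and two nitrogen atoms shares an edge with the five-membered carbocycle.

The calculation now takes over from the drawing. Bond orders are Wiberg bond orders in the IAO basis and charges are IAO charges. Here the level is B3LYP-D3(BJ)/def2-SVP in the gas phase, energies are told in electronic energy and a barrier is measured from the complex of the two partners, save where something else is named. The path runs in one stage. The atom pairs to watch along it are O5 with C3 and N6 with C1. 2% into the stretch of the path in which the bonds change, the electronic energy at B3LYP-D3(BJ)/def2-SVP in the gas phase stands at 14.2 kcal/mol above the complex of the two partners; O5-C3 is 2.48 Å long (bond order 0.05), N6-C1 is 2.45 Å long (0.06).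

Where does the transition state lie? 43% of the stretch of the path in which the bonds change lies before the transition state. The two forming bonds have made 38% of their change in bond order at the transition state, on average: by that measure (under 40% early, over 60% late) it is early; where it lies on the way, in per cent of the stretch, is another measure.

How high is the transition state? The calculation gives a barrier that comes to 25.2 kcal/mol above the complex of the two partners, in electronic energy at B3LYP-D3(BJ)/def2-SVP in the gas phase. Beside it stands a barrier that comes to 29.5 kcal/mol above the complex of the two partners, in electronic energy at ωB97M-V/def2-TZVP//B3LYP-D3(BJ)/def2-SVP in the gas phase.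

The pairs O5 with C3 and N6 with C1 are again the ones to read. 43% into the stretch of the path in which the bonds change, the electronic energy at B3LYP-D3(BJ)/def2-SVP in the gas phase stands at 25.2 kcal/mol above the complex of the two partners; O5-C3 is 2.12 Å long (bond order 0.31), N6-C1 is 2.04 Å long (0.40). At 43% of that stretch the path is not yet at its end: the energy there lies 32.0 kcal/mol above the minimum at the product end of the path. The step as a whole has a reaction energy that comes to -6.8 kcal/mol between the minima at the two ends of the path, in electronic energy at B3LYP-D3(BJ)/def2-SVP in the gas phase.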